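`CC/[N:5]=[C:2](\COC)[N:9](C)[C:4](C)=O`

An acetyl group and a methyl group sit on N9, an ethyl group sits on N5, and a methoxymethyl group sits on C2, the carbon between the two nitrogens: `CC/[N:5]=[C:2](\COC)[N:9](C)[C:4](C)=O>>CC[N:5](/[C:2](COC)=[N:9]/C)[C:4](C)=O`. As drawn, from left to right, this step is a 1,3-shift of an acyl group between the two nitrogens of an amidine. In the reactant, `CC/[N:5]=[C:2](\COC)[N:9](C)[C:4](C)=O`, C2 is joined to three atoms: N5 through a double bond, N9 through a single bond, and the methylene carbon of the methoxymethyl group. N5 has the ethyl group as its one further substituent. N9 carries three single bonds, to C2, to its methyl group and to C4. C4 is the carbonyl carbon of the acetyl group, bonded to an oxygen, to a methyl group and to N9. Neither nitrogen bears a hydrogen, and the molecule is neutral, with no formal charge on any atom. The ether oxygen of the methoxymethyl group is joined to C2 through the methylene carbon and belongs to no bond that changes. C4 and N5 are linked through N9 and C2, and these four atoms carry every change in the step. The bond C4-N5 forms and C4-N9 breaks, so the acetyl group passes from N9 to N5 with its oxygen and methyl group as they were. N9-C2 rises to a double bond, and C2-N5 drops to a single bond. The ethyl, methyl and methoxymethyl groups stay on the atoms that held them. The product, `CC[N:5]([C:4](C)=O)/[C:2](COC)=[N:9]/C`, is an isomer of the reactant: new in it are the amide bond C4-N5 and the double bond between C2 and N9, with N5 now bearing the ethyl and acetyl groups and N9 bearing its methyl group alone beside C2. Electronic energies in the gas phase, barriers from the reactant at its lowest located minimum; both levels on geometries from B3LYP-D3(BJ)/def2-SVP. 30.8 kcal/mol at B3LYP-D3(BJ)/def2-SVP, 31.9 kcal/mol at ωB97M-V/def2-TZVP: this step's barrier moves by +1.1 kcal/mol between the two. The 49 steps of its class computed alike show +1.4 kcal/mol in the median for that change, eight of ten between +0.8 kcal/mol and +2.0 kcal/mol: this step lies inside that span. The barrier at B3LYP-D3(BJ)/def2-SVP with the class's median added came within 0.6 kcal/mol of the barrier at ωB97M-V/def2-TZVP in eight of ten or more of these steps: allow for as much on a next step of the class. For this step too the sum came within the allowance: 32.2 kcal/mol, 0.3 kcal/mol from its barrier at ωB97M-V/def2-TZVP; with nothing added the two barriers lie 1.1 kcal/mol apart; this step is itself among the 49 steps counted.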